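`COC(=O)[N-:1][N+:7](C)=[CH2:9].COC(=O)OC[C:6]#[CH:3]>>COC(=O)OC[C:6]1=[CH:3][N:1](C(=O)OC)[N:7](C)[CH2:9]1`

`COC(=O)[N-:1][N+:7](C)=[CH2:9].c1cc(C[C:6]#[CH:3])co1>>COC(=O)[N:1]1[N:7](C)[CH2:9][C:6](Cc2ccoc2)=[CH:3]1`

The two reactions shown share their class: either one, taken from left to right as drawn, is a 1,3-dipolar cycloaddition of an azomethine imine to an alkyne.

One group is swapped on the alkyne: the methoxycarbonyloxy member carries a methoxycarbonyloxy group where the 3-furyl member carries a 3-furyl group. Left-hand side, in both members: an azomethine imine and a terminal alkyne. In the azomethine imine, N1 has the negative charge and bears a methoxycarbonyl group. It is bonded to N7, which has the positive charge, bears a methyl group and is double-bonded to the methylene carbon C9. In the alkyne, C6-C3 is the triple bond, with C3 the terminal carbon and C6 the inner one.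

Right-hand side, in both members: one neutral molecule with a new five-membered ring. The ring runs N1, N7, C9, C6, C3. Two bonds form: C9-C6 and N1-C3. C9-N7 drops to a single bond, and C6-C3 drops to a double bond. No link between two atoms is gone; the two formal charges are.

The changed group sits on none of the atoms whose bonds change. On the left-hand side, one methylene carbon stands between it and C6. On the right-hand side, that methylene still links it to C6, now a ring atom. The methoxycarbonyloxy member has an oxygen of its group on this methylene; the 3-furyl member has a ring carbon there.

For both members the reaction energy is taken between the separate, relaxed molecules of the two sides, right-hand side less left-hand side; structures are not part of the comparison: reactants and products are the gas-phase ones in both media; reaction energies are ranked with their signs, the more negative being the lower, and not ranked at 1.0 kcal/mol or less apart; neither the kind of energy nor the level changes: each number is an electronic reaction energy at B3LYP-D3(BJ)/def2-SVP.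

Taken in the gas phase, the reaction energy is -72.5 kcal/mol in the methoxycarbonyloxy member's case and -70.0 kcal/mol in the 3-furyl member's: a difference of 2.5 kcal/mol, and the methoxycarbonyloxy member lies lower.

In a conductor-like polarizable continuum model of toluene, -69.0 kcal/mol is computed as the reaction energy of the methoxycarbonyloxy member, -66.6 kcal/mol as that of the 3-furyl member; the difference comes to 2.4 kcal/mol, and the lower value belongs to the methoxycarbonyloxy member.

The difference, the 3-furyl member's reaction energy less the methoxycarbonyloxy member's, is what a formal exchange would cost or give: the 3-furyl member's reaction forwards together with the methoxycarbonyloxy member's backwards.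

The methoxycarbonyloxy member's reaction energy shifts by +3.5 kcal/mol between the gas phase and the conductor-like model of toluene; the 3-furyl member's shifts by +3.4 kcal/mol; with its sign, the difference is +2.5 kcal/mol before and +2.4 kcal/mol after the change, 0.1 kcal/mol apart.

From 257 reactions of this class 263 pairs were formed and counted: a reaction energy shifts by 3.1 kcal/mol in the median, a difference by 0.3 kcal/mol (sizes only); eight in ten differences change by 0.7 kcal/mol at most; of 197 pairs with a lower member in the gas phase, that member is still the lower in the conductor-like model of toluene in 191, the other one in none, and the call is too close in 6; this pair is one of the pairs counted for the class.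

If a further pair from the class is to be judged, the difference in the gas phase serves as the estimate in the conductor-like model of toluene, to within 0.7 kcal/mol eight times out of ten; the lower member stays the lower in 191 of 197 pairs that can be ranked; one reaction energy alone shifts by 3.1 kcal/mol in the median, at least double the 0.3 kcal/mol of a difference; the accuracy of the continuum model is not what these counts test.

For this pair the rule is off by 0.1 kcal/mol, a miss within the 0.7 kcal/mol that covers eight pairs in ten; and the methoxycarbonyloxy member keeps the lower reaction energy from the gas phase to the conductor-like model of toluene.

How often such an estimate holds was counted on some computed cases of the class; for further cases it may hold less often.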